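`CC(=O)[CH:7]([N+:4]#[C-:9])[CH3:3]`

Two bonds have to be made and one has to be broken in this rearrangement: C7-C9 forms, C3-C9 forms, and C7-C3 breaks. The starting material is `CC(=O)[CH:7]([N+:4]#[C-:9])[CH3:3]`, in which C7 carries four different things: a hydrogen, an acetyl group, the methyl carbon C3 and the isocyanide nitrogen N4. The terminal carbon C9 bears the formal negative charge, N4 the formal positive one, and C9 is bonded to N4 alone. The product is `CC(=O)[CH:7]1[C:9]([CH3:3])=[N:4]1`. Here C7, C9 and N4 make up a three-membered ring, C9 is drawn with a double bond to N4, and the methyl carbon C3 now stands on C9. The acetyl group stays on C7 throughout and takes no part in the list of changing bonds.

Read from the drawings alone, the methyl group leaves C7 and arrives at C9, while C9 itself becomes attached to C7. The reacting atoms C7, C3 and C9 form a ring of three atoms at the saddle point. Several matters are left open by the drawings. How high does the path go? Where on it does the transition state lie? Is there one episode of bond change or several? And where do the three distances stand near the two ends of the stretch in which the bonds change?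

Two conventions are needed for what follows. On bonding, by bond order is meant the Wiberg bond order in the IAO basis. On energies, unless something else is named, an energy here is an electronic energy at B3LYP-D3(BJ)/def2-SVP in the gas phase, and a barrier is counted from the minimum at the reactant end of the path.

The place to look near the reactant end is the triangle C7, C3, C9, and in particular the separation of C9 from the two carbons it is to bind: at 4% of the stretch of the path in which the bonds change the electronic energy at B3LYP-D3(BJ)/def2-SVP in the gas phase is 38.0 kcal/mol above the minimum at the reactant end of the path, with C7-C9 at 2.03 Å (bond order 0.17), C3-C9 at 2.34 Å (0.04), C7-C3 at 1.59 Å (0.97).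

On the shape of the whole event, along the path the bonds change in one stage. For each bond the calculation locates a midpoint of its change. For the bond that closes the ring, C7-C9 is half changed at 52% of the stretch of the path in which the bonds change; for the methyl carbon and its new partner, C3-C9 is half changed at 55% of that stretch; and for the bond that is given up, C7-C3 is half changed at 47% of that stretch.

Where is the top of the path? In the calculation, the transition state comes at 58% of that stretch, and judged by how far the bond changes have come, the transition state is late. The climb to that point comes out as an 84.3 kcal/mol barrier in electronic energy above the minimum at the reactant end of the path at B3LYP-D3(BJ)/def2-SVP in the gas phase. A single-point evaluation on the same geometries returns an 83.7 kcal/mol barrier in electronic energy above the minimum at the reactant end of the path at ωB97M-V/def2-TZVP//B3LYP-D3(BJ)/def2-SVP in the gas phase.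

What remains is the product end of the stretch, where the questions are how the methyl carbon C3 stands toward C9 and toward C7, and what length the ring bond has: at 98% of the stretch of the path in which the bonds change the electronic energy at B3LYP-D3(BJ)/def2-SVP in the gas phase is 57.5 kcal/mol above the minimum at the reactant end of the path, with C7-C9 at 1.60 Å (bond order 0.80), C3-C9 at 1.52 Å (1.02), C7-C3 at 2.38 Å (0.03).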